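`COC(=O)C[c:10]1[n:4][n:2][cH:11][n:9][n:8]1.C[C:5]#[CH:7]>>COC(=O)C[C@@:10]12[N:4]=[N:2][C@@H:11]([N:9]=[N:8]1)[C:5](C)=[CH:7]2`

`Br[c:10]1[n:4][n:2][cH:11][n:9][n:8]1.C[C:5]#[CH:7]>>C[C:5]1=[CH:7][C@:10]2(Br)[N:4]=[N:2][C@H:11]1[N:9]=[N:8]2`

Each of the two reactions drawn here, read from left to right, is a Diels-Alder reaction of an azine with an alkyne.

One change between the two: the group on C10. In the (methoxycarbonyl)methyl member, C10 carries a methylene bearing a methyl ester; in the bromo member, it carries a bromine atom. Everything else in the drawings is identical. Each azine is a tetrazine, a six-membered ring running C10, N4, N2, C11, N9, N8, with a hydrogen on C11. The partner in both reactions is propyne: C5 carries the methyl group and C7 the terminal hydrogen. Two bonds form, C10-C7 and C11-C5, so the alkyne spans the ring between its two carbons. No bond is drawn as breaking, and all six ring atoms stay linked. The bonding inside the ring does get redrawn: C10-N4, C10-N8, N2-C11 and N9-C11 each drop to a single bond, while N4-N2 and N8-N9 each rise to a double bond. C7-C5 goes from a triple bond to a double bond. The changed group stands directly on C10, an atom that gains a bond, and stays there in the product. Both products are bicyclic: bridgeheads C10 and C11 are joined by three two-atom bridges, N4-N2, N8-N9 and C7-C5, each drawn as a double bond.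

Electronic energy and the level B3LYP-D3(BJ)/def2-SVP apply to every barrier here; the zero of both barriers is the separated molecules; two barriers that lie 1.0 kcal/mol or less apart count as too close to call; each structure is the one optimised in the gas phase, with the solvent model added by a single-point calculation. In the gas phase, the (methoxycarbonyl)methyl member has a barrier of 11.5 kcal/mol and the bromo member one of 13.5 kcal/mol; the gap is 2.0 kcal/mol, and the lower barrier is the (methoxycarbonyl)methyl member's. For the (methoxycarbonyl)methyl member the barrier in a conductor-like polarizable continuum model of acetonitrile is 13.1 kcal/mol, for the bromo member it is 13.8 kcal/mol: the two lie 0.7 kcal/mol apart, too close to call. The (methoxycarbonyl)methyl member's barrier moves by +1.6 kcal/mol from the gas phase to the conductor-like model of acetonitrile, the bromo member's by +0.3 kcal/mol; the gap between the two, counted as the bromo member's barrier less the (methoxycarbonyl)methyl member's, changes from +2.0 kcal/mol to +0.7 kcal/mol, by 1.3 kcal/mol. Taking the counted pairs of the class together, 50 pairs of 50 reactions, barriers move by 0.4 kcal/mol in the median, gaps by 0.6 kcal/mol, each taken without its sign; in eight of ten pairs the gap moves by 1.1 kcal/mol at most; counted over the 22 pairs whose gap is called in the gas phase: the same order in the conductor-like model of acetonitrile in 14, the other order in 1, too close to call in 7; this pair is one of those counted. As for a further pair of this class, the gap in the conductor-like model of acetonitrile is estimated as the gap in the gas phase, plus or minus 1.1 kcal/mol in eight cases of ten; a barrier by itself moves by 0.4 kcal/mol in the median, no further than a gap (0.6 kcal/mol); the 1.1 kcal/mol comes from the spread of the gaps' moves and says nothing of the error of the continuum model. This pair's own move of the gap, 1.3 kcal/mol, lies beyond the 1.1 kcal/mol that covers eight cases of ten; the (methoxycarbonyl)methyl member has the lower barrier in the gas phase; in the conductor-like model of acetonitrile the two are too close to call.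

How often such an estimate holds was counted on some computed cases of the class; for further cases it may hold less often.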